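At the reactant end of the path, before any bond has started to change, there are two separate molecules to look at, a ketene and an aldehyde. As drawn, the step is `C[CH:1]=[C:7]=O.COC[CH:3]=[O:2]>>COC[C@H:3]1[C@H:1](C)[C:7](=O)[O:2]1`. As drawn, from left to right, this step is a [2+2] cycloaddition of a ketene with a carbonyl compound to a beta-lactone.

Take the ketene the way you would take any reagent off the shelf, atom by atom. C7 is its central carbon: it carries no hydrogen and has two neighbours, C1 on one side and an unlabelled oxygen on the other, with a double bond to each. C1 is the end carbon. It bears one hydrogen and one methyl group, and that methyl group is the only substituent on the ketene.

The aldehyde is `COC[CH:3]=[O:2]`. C3 is its carbonyl carbon and O2 its carbonyl oxygen, joined by a double bond. C3 bears one hydrogen and a methoxymethyl group. So a methylene carbon stands right next to C3, and the methoxy oxygen stands on that methylene, one atom out from the reacting carbon. O2 has C3 as its only neighbour.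

Now the bookkeeping. Two bonds form. C1-C3 is a new carbon-carbon bond, joining the methyl-bearing end of the ketene to the aldehyde carbon. C7-O2 is a new carbon-oxygen bond, joining the central ketene carbon to the aldehyde oxygen. C1-C7 drops to a single bond, and C3-O2 drops to a single bond. Both stay in place as bonds in the product. The unlabelled oxygen keeps its double bond to C7 and becomes the carbonyl oxygen of the product.

The product is `COC[C@@H:3]1[O:2][C:7](=O)[C@H:1]1C`. It holds a four-membered ring. Going round that ring, the atoms run C3, C1, C7, O2 and back to C3. The substituents come along as they were: the methyl group on C1 and the methoxymethyl group on C3, each of these carbons with its one hydrogen. C1 and C3 each go from three neighbours to four, C7 goes from two neighbours to three, and the product is drawn with a defined configuration at C1 and at C3.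

How far a bond has come means the share that it has made of its change in Wiberg bond order between the path's two ends; energies are electronic, at B3LYP-D3(BJ)/def2-SVP, in the gas phase, counted from the complex of the two partners. The barrier comes to 22.4 kcal/mol, the reaction energy to -30.0 kcal/mol. The saddle point in numbers: C1-C3 2.39 Å (bond order 0.30) and C7-O2 1.73 Å (bond order 0.49). At the saddle point the two forming bonds have come 38% of their way on the mean; its class, 311 steps computed alike, has a median of 34%, with eight of ten from 29% to 41%: this step lies inside that span. Halved at the median of their reaction energies, -31.0 kcal/mol, these steps show a median of 32% at the saddle points of the more downhill half and of 36% in the other half: in this class the two halves do not part clearly; this step is of the less downhill half. The 67 classes computed alike, cut in three by their median reaction energies: in the most downhill third (-108.7 kcal/mol to -36.2 kcal/mol) the classes' saddle points lie at a median of 25%, in the middle third at 38%, in the third at the uphill end (-15.5 kcal/mol to +29.5 kcal/mol) at 49%; this step's class, at -31.0 kcal/mol, is of the middle third; for related steps textbooks know this direction, the more downhill the earlier the saddle point, as the Hammond postulate.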